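`C[C:4](C)=[N+:5](C1OCCO1)[BH3-:3]>>C[CH:4](C)[N:5](C1OCCO1)[BH2:3]`

`CC(C)[N+:5]([BH3-:3])=[C:4](C)C>>CC(C)[N:5]([BH2:3])[CH:4](C)C`

One class holds both reactions shown: taken from left to right as drawn, either one is a hydride shift from boron to carbon in the Lewis adduct of a borane and an imine.

Both reactions share one core: in the 1,3-dioxolan-2-yl member and in the isopropyl member alike, the reacting atoms are C4, N5, B3 and H3. On the left-hand side of each reaction stands a single molecule in which N5 is joined to C4 by a double bond and to B3 by a single bond; N5 bears a formal positive charge, B3 a formal negative charge, and H3 is one of the three hydrogens on B3. On the right-hand side stands a single neutral molecule, with two hydrogens on B3 and three single bonds at N5. The right-hand side has the H3-C4 bond, which the left-hand side lacks, and the B3-H3 bond is gone; in the same step C4-N5 drops to a single bond. The one group that differs between the members is the third substituent on N5, an atom whose bonds change, and it stands on N5 on both sides. In the 1,3-dioxolan-2-yl member that group is a five-membered ring of three carbons and two oxygens, bound through the carbon between the two oxygens. In the isopropyl member it is a branched chain of three carbons, bound through the central one.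

The four reaction energies are computed at B3LYP-D3(BJ)/def2-SVP for the gas phase; two reaction energies within 1.0 kcal/mol of each other are too close to call; otherwise the more negative one is named as the lower; right-hand side less left-hand side, taken between the reactant and the product, each at its lowest located minimum: that is either member's reaction energy; the structures of reactants and products were optimised once, at B3LYP-D3(BJ)/def2-SVP, and their harmonic frequencies come from that level too; free energy is meant at 298.15 K, with each molecule as an ideal gas at 1 atm.

The 1,3-dioxolan-2-yl member's reaction energy in electronic energy amounts to -29.5 kcal/mol, the isopropyl member's to -23.5 kcal/mol: the 1,3-dioxolan-2-yl member is lower in reaction energy by 6.0 kcal/mol.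

The reaction energies in free energy are -27.1 kcal/mol (the 1,3-dioxolan-2-yl member) and -20.0 kcal/mol (the isopropyl member), so that the 1,3-dioxolan-2-yl member lies 7.1 kcal/mol lower.

Run the isopropyl member's reaction forwards and the 1,3-dioxolan-2-yl member's backwards, on paper: the energy of that exchange is the isopropyl member's reaction energy less the 1,3-dioxolan-2-yl member's.

On going from electronic energy to free energy the reaction energy of the 1,3-dioxolan-2-yl member shifts by +2.4 kcal/mol, the one of the isopropyl member by +3.5 kcal/mol; that takes the difference from +6.0 kcal/mol to +7.1 kcal/mol: a change of 1.1 kcal/mol.

In this class, where 115 pairs of 80 reactions are counted, a pair's difference changes by a median of 0.6 kcal/mol, against 2.0 kcal/mol for a reaction energy alone, both as sizes; in eight pairs out of ten the change is 1.2 kcal/mol or less; for the 79 pairs that can be ranked in electronic energy, the ranking in free energy is the same in 63, reversed in none and too close to call in 16; this pair was itself counted.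

For one more pair from the class, take the difference in free energy to be its value in electronic energy: within 1.2 kcal/mol of that value eight times out of ten; in 63 of the 79 ranked pairs the lower member stays the same; for a single reaction energy the median shift is 2.0 kcal/mol, two times the difference's 0.6 kcal/mol or more; the 1.2 kcal/mol reflects how the differences scatter, not how accurate the harmonic treatment is.

This pair's own difference changes by 1.1 kcal/mol between the two settings, within the rule's 1.2 kcal/mol; and the 1,3-dioxolan-2-yl member keeps the lower reaction energy from electronic energy to free energy.

How often such an estimate holds was counted on some computed cases of the class; for further cases it may hold less often.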